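What could the forecaster see? The structures and the bonds that change, and nothing of any number. The step as drawn is `c1(COc2ccc(cc2)-c2cc(c(F)cc2F)F)c2[nH][n:4](c(c2ccc1)=O)[CH2:1].C([CH:2]=[CH2:3])(OC)=O>>Fc1c(cc(-c2ccc(OCc3cccc4c3[nH][n:4](c4=O)[CH2:1][CH2:3][CH:2]C(OC)=O)cc2)c(c1)F)F`. The step is an attack of a carbon radical on an alkene bearing an acceptor group. C1 is the methylene on the ring nitrogen N4 of the substrate, C3 is the terminal alkene carbon of the methyl acrylate, and C2 bears the ester group. In the product C1-C3 is a new bond, C3-C2 drops to a single bond and the unpaired electron stands on C2.

What has to be known about the radical? The forecaster reasoned that the lone pair on N4 should make C1 nucleophilic. It expected a good match with the acceptor orbital of the acrylate, and that match should lower the barrier. Attack at the terminal carbon was thought to add only a small cost.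

What has to be known about the reference? The forecaster reasoned that the large aromatic substrate should hold the acrylate through dispersion and weak polar contacts. It expected part of that hold to be given up at the saddle point, and that loss should add to the barrier. The forecaster thought that free energy would add a further amount as soft motions tightened.

And the forming bond? The forecaster reasoned that a new sigma bond replacing a pi bond should make the step exothermic. It concluded that the transition state should be early and that C1-C3 should remain long there.

Where do the numbers come from? The source of both energies and geometries is OrbMol v2 (a neural network potential). The zero is the complex of the two partners, with gas-phase free energy (298 K, 1 atm, low modes after Grimme).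

How high is the step? The addition faces a 7.7 kcal/mol barrier. The blind guess of 10.0 kcal/mol for the barrier proved 2.3 kcal/mol too high. The start is one located arrangement of the partners, in one conformer, which need not be the lowest.

What is the energy balance between the two sides? The calculation arrives at a reaction energy that comes to -16.3 kcal/mol from start to end of the path.

Which lengths have to be known next? For the alkene bond, the optimised structures have C3-C2 at 1.32 Å at the reactant end, C3-C2 measuring 1.36 Å in the transition state and C3-C2 measuring 1.48 Å at the product end. What of the bond between the ring nitrogen and the methylene? The computed structures show N4-C1 at 1.35 Å at the path's reactant end, N4-C1 measuring 1.35 Å in the transition state and N4-C1 measuring 1.45 Å at the path's end.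

That leaves the new bond itself. In the calculation one finds a C1-C3 distance of 1.54 Å in the path's last minimum and C1-C3 measuring 2.24 Å in the transition state. The guess of 2.31 Å for C1-C3 was 0.07 Å too long. The potential imitates ωB97M-V/def2-TZVPD. The drawing leaves out a hydrogen bond from a hydrogen on nitrogen of the substrate to a carbonyl oxygen of the methyl acrylate, present at all three points.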